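I start with what is drawn. One partner is `[CH:7]#[N+:6][NH-:3]`, a chain of three heavy atoms. C7 carries one hydrogen. N6 sits in the middle with the formal plus charge. N3 carries one hydrogen and the formal minus charge. The other partner is `COC(=O)c1ccc([C:2]#[C:5]C)cc1`. Its triple bond joins C2 and C5, and neither of these carbons carries a hydrogen. C2 bears the benzene ring, and the ester group stands para to it on that ring. C5 bears the methyl group. So the two alkyne carbons differ, and the two ends of the chain differ as well: one is a carbon, the other a nitrogen.

Now I ask what has to happen. The ends of the chain must reach the two alkyne carbons, and a ring of five atoms closes: C7, N6, N3, C2 and C5. I see two ways to do that, and I write both down. Path 1 is `[CH:7]#[N+:6][NH-:3].COC(=O)c1ccc([C:2]#[C:5]C)cc1>>COC(=O)c1ccc(-[c:2]2[nH:3][n:6][cH:7][c:5]2C)cc1`. There C7-C5 forms and N3-C2 forms. Path 2 is `[CH:7]#[N+:6][NH-:3].COC(=O)c1ccc([C:2]#[C:5]C)cc1>>COC(=O)c1ccc(-[c:2]2[cH:7][n:6][nH:3][c:5]2C)cc1`. There C7-C2 forms and N3-C5 forms. Path 1 puts the ring-bearing C2 next to N3 in the product. Path 2 puts it next to C7. Either way, N3 keeps its hydrogen, and the methyl group and the benzene ring end up on neighbouring ring carbons.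

The structures alone prompted a forecast. The forecaster reasoned that C7 would be the nucleophilic end of the chain. It reasoned that the ester-bearing ring would draw density out of the triple bond. It thought that the carbon remote from the ring would best accept electron density. The forecaster argued that C7 should pair with C5 and N3 with C2. It judged that the slim nitrogen end would sit well beside the ring on C2. It reasoned that path 2 would bring C7 close to the ring and give a poorer orbital match. The forecaster expected that path 1 would have the lower barrier.

Unless something else is named, barriers are counted from the separated molecules and given in electronic energy, in the gas phase, at ωB97M-V/def2-TZVP//B3LYP-D3(BJ)/def2-SVP. On the barriers of the two paths, the blind forecast that path 1 would have the lower barrier does not hold: the barrier in electronic energy above the separated molecules at ωB97M-V/def2-TZVP//B3LYP-D3(BJ)/def2-SVP in the gas phase on path 1, 10.9 kcal/mol, and that on path 2, 10.7 kcal/mol, are about the same.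

I go inside each transition state now. The bond orders are of Wiberg's kind, in the IAO basis, at B3LYP-D3(BJ)/def2-SVP. I ask how far each forming bond has come, and I take path 1 first. C7-C5 stands at 18% of its change in bond order at the transition state of path 1, and N3-C2 stands at 13% of its change in bond order. Path 2 comes next, with the same question for its own pair of bonds. C7-C2 stands at 17% of its change in bond order at the transition state of path 2, and N3-C5 stands at 16% of its change in bond order. At the transition state of path 2, C7-C2 and N3-C5 are about equally far along.

I set the two barriers side by side and commit to a verdict. The barrier in electronic energy above the separated molecules at ωB97M-V/def2-TZVP//B3LYP-D3(BJ)/def2-SVP in the gas phase of path 2 and that of path 1 lie 0.2 kcal/mol apart, which counts as about the same. Path 2 and path 1 lie too close to name a winner.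

What separates the two saddle points? I take one question at a time. How much bond making has happened overall? The mean share of their change in bond order that the two forming bonds have made at the transition state of path 1, 16%, and that at the transition state of path 2, 17%, are about the same. Where do the saddle points stand along their paths? The transition state is early in both paths. How evenly do the two new bonds share the work? The synchronicity at the transition state of path 2, 0.95, is larger than that at the transition state of path 1, 0.83.

Now I turn to the far end of each path, the two products. The reaction energy in electronic energy between the separate, relaxed molecules of the two sides at ωB97M-V/def2-TZVP//B3LYP-D3(BJ)/def2-SVP in the gas phase on path 2, -109.2 kcal/mol, is lower than that on path 1, -107.7 kcal/mol.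

One last pair of barriers remains. The barrier in electronic energy above the separated molecules at B3LYP-D3(BJ)/def2-SVP in the gas phase on path 1, 7.7 kcal/mol, and that on path 2, 8.2 kcal/mol, are about the same.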